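`C[S:4]C.Fc1ccc([C:3](=[O:1])[O:2][OH:8])cc1`

Two methyl groups sit on the sulfur S4, and S4 carries nothing else: it has two carbon neighbours, no hydrogen and no formal charge as drawn. On the other molecule a benzene ring sits on the carbonyl carbon C3, with a fluorine on the ring carbon opposite the point of attachment. The reaction as drawn is `C[S:4]C.Fc1ccc([C:3](=[O:1])[O:2][OH:8])cc1>>C[S:4](C)=[O:8].Fc1ccc([C:3]([OH:1])=[O:2])cc1`. As drawn, from left to right, this step is an oxidation of a sulfide or thiophene at sulfur by a peracid.

The sulfur partner is dimethyl sulfide, with one sulfur between two methyl groups. In the peracid, C3 carries the doubly bonded oxygen O1 and the singly bonded oxygen O2. O2 is joined to a second oxygen, O8, and O8 carries the hydrogen H8. The peroxide link O8-O2 is therefore a single bond between two oxygens, and the chain runs from C3 through O2 and O8 to H8. Both starting molecules are neutral as drawn, and so are both products.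

Six bonds change in this step. Two form: S4-O8 and H8-O1. Two break: O8-H8 and O8-O2. The other two change order: O2-C3 rises to a double bond, and C3-O1 drops to a single bond. The carbon-sulfur bonds, the carbon-fluorine bond and the benzene ring appear unchanged on the product side.

The sulfur now bears O8 as a doubly bonded oxygen beside its two methyl groups, and O8 has lost its hydrogen. The peracid has become a carboxylic acid with one oxygen fewer: O1, the old carbonyl oxygen, now bears H8, and O2 is the new carbonyl oxygen on C3.

Both barriers count from the separated molecules, at B3LYP-D3(BJ)/def2-SVP, with geometries and harmonic frequencies of that level, as ideal gases at 298.15 K and 1 atm each; in this class two molecules meet at the saddle point. Added here are the changes in zero-point energy and thermal enthalpy and the entropy term, which is minus the temperature times the change in entropy. The barrier goes from 3.4 kcal/mol in electronic energy to 13.2 kcal/mol in free energy: by +9.8 kcal/mol. Two molecules become one unit at the saddle point, so free motion turns into vibration: the entropy term alone comes to +9.9 kcal/mol. 69 reactions counted for the class: a median correction of +10.5 kcal/mol, four in five between +9.8 kcal/mol and +11.9 kcal/mol; here it lies at the lower end of that range. For a further reaction of the class: its electronic barrier plus 10.5 kcal/mol, margin 1.4 kcal/mol: enough in at least four of five counted reactions. For this reaction the sum is 13.9 kcal/mol, the computed barrier 13.2 kcal/mol: a gap of 0.7 kcal/mol, inside the margin.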